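The bonds at stake in `CC(=O)c1ccc([C:9]2=[C:4](Cl)[C:1](=O)[C:8](=[O:5])[N:7]2C)cc1>>CC(=O)c1ccc(/[C:9]([C:4](Cl)=[C:1]=O)=[N:7]\C)cc1.[C-:8]#[O+:5]` are two, and both have to go: N7-C8 breaks and C8-C1 breaks, and C8 departs with its oxygen O5 as carbon monoxide. No bond to a new partner forms anywhere in this step. The starting material is built on one five-membered ring of four carbons and one nitrogen, with two carbonyl groups on neighbouring ring carbons. C8 is the amide carbonyl carbon, bonded to the ring nitrogen N7. N7 carries a methyl group and has C9 as its other ring neighbour. C1 is the ketone carbon, with its own oxygen, and it links C8 to C4. C4 carries a chlorine atom and is joined to C9 by the ring's carbon-carbon double bond. C9 carries a benzene ring, and that benzene ring has an acetyl group in the para position. Besides carbon monoxide, the product side holds one open-chain molecule. In it, N7-C9 rises to a double bond, which makes N7 an imine nitrogen. C4-C9 drops to a single bond. C1-C4 rises to a double bond, which gives C1 a double bond on each side, to C4 and to its oxygen, as in a ketene. In the departing carbon monoxide, C8-O5 rises to a triple bond.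

A card (the numbers of one class's reactions, counted together) of this reaction's class rests on 37 reactions that we have computed ourselves; each is, as drawn, a loss of carbon monoxide from a pyrrole-2,3-dione to an imidoylketene; all of them start from a 1-methylpyrrole-2,3-dione with an aryl or hetaryl group at position 5 and hydrogen, a methyl group or chlorine at position 4. Electronic energies throughout, at ωB97M-V/def2-TZVP//B3LYP-D3(BJ)/def2-SVP in the gas phase; barriers are measured from the minimum at the reactant end of the path. Half of the card's barriers lie under 47.3 kcal/mol, half over it; the middle eight tenths reach from 43.7 kcal/mol to 47.9 kcal/mol. As an estimate for a member left out, the median of the others has a mean absolute error of 0.9 kcal/mol; for 86% of the members it lies within two kcal/mol. This reaction's own estimate, made without it, is 47.3 kcal/mol. This reaction's own calculation finds a barrier of 47.3 kcal/mol. Held against the range that eight in ten of the card's barriers fill, this barrier lies inside it. The estimate meets the calculated barrier to the tenth; the card's mean error is 0.9 kcal/mol. At the saddle point, eight of ten of the card's reactions show N7-C8 at 2.08 Å to 2.16 Å; estimate 2.11 Å, calculation 2.16 Å; eight of ten of the card's reactions show C8-C1 at 2.27 Å to 2.31 Å; estimate 2.29 Å, calculation 2.30 Å.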